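I start with what is drawn. The reactant is `C[c:2]1o[cH:5][c:6](N)[c:8]1C`, a five-membered ring holding one oxygen. C2 sits next to that oxygen and bears a methyl group. C5 sits on the other side of the oxygen and bears only a hydrogen. C6 carries the amino group. C8 carries the second methyl group. In the ring, C5 is joined to C6, C6 to C8, and C8 to C2.

Now the product, `C[C:2]12O[CH:5]1[C:6](N)=[C:8]2C`. The C2-C5 bond forms, across the ring. No bond breaks. That new bond cuts the old ring in two. On one side I see a three-membered ring with the oxygen. On the other side I see a four-membered ring of carbons. C2-C8 drops to a single bond. C6-C8 rises to a double bond. C6-C5 drops to a single bond. The amino group and one methyl group end up on the remaining double bond.

What would one expect from the drawings alone? The forecaster reasoned that the reactant gives up the stabilization of its delocalized ring. It reasoned that the product would pay dearly for its two small fused rings. The forecaster thought the methyl groups would not tilt the balance. The forecaster judged that the amino group would, if anything, add a little to the cost. The step should therefore cost much energy overall. The forecaster concluded that the transition state should lie close to the product. The barrier was expected to exceed the reaction energy only a little. The forecaster pictured one single motion with no intermediate, so it guessed one stage.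

Now I walk the path. I need conventions. On the bond measure, the bond orders are of Wiberg's kind, in the IAO basis. On the energies, barriers are counted from the minimum at the reactant end of the path; unless something else is named they are given in electronic energy, in the gas phase, at B3LYP-D3(BJ)/def2-SVP.

I watch the distance across the ring, where the new bond has to appear. 5% into the stretch of the path in which the bonds change, the electronic energy at B3LYP-D3(BJ)/def2-SVP in the gas phase stands at 91.0 kcal/mol above the minimum at the reactant end of the path; C2-C5 is 2.07 Å long (bond order 0.21).

Where does the top lie? I commit to the calculation's answer: the transition state comes at 26% of the stretch of the path in which the bonds change. On that location, the blind forecast that the transition state would be late does not hold: judged by how far the bond changes have come, the transition state is central.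

How high is the top? The path crests with a barrier of 93.2 kcal/mol in electronic energy above the minimum at the reactant end of the path at B3LYP-D3(BJ)/def2-SVP in the gas phase. A single-point energy on the same geometry yields a barrier of 91.2 kcal/mol in electronic energy above the minimum at the reactant end of the path at ωB97M-V/def2-TZVP//B3LYP-D3(BJ)/def2-SVP in the gas phase. As for the height, the blind forecast of 60.0 kcal/mol for the barrier in electronic energy above the minimum at the reactant end of the path at B3LYP-D3(BJ)/def2-SVP in the gas phase was 33.2 kcal/mol too low.

Next I ask how the new bond itself comes along. By the calculated bond orders, C2-C5 is half changed at 34% of the stretch of the path in which the bonds change.

Does the path pause anywhere on its way? The blind forecast that the path would run in one stage holds: the path has a single stage.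

What remains is the product end. I look at the same pair of atoms there, and at the energy that is left. 100% into the stretch of the path in which the bonds change, the electronic energy at B3LYP-D3(BJ)/def2-SVP in the gas phase stands at 69.9 kcal/mol above the minimum at the reactant end of the path; C2-C5 is 1.55 Å long (bond order 0.91). At this level, the barrier exceeds the energy at the product end by more than the small margin that the forecaster expected.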